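If I swap the group at the end of the alkyne's side chain, what happens to the barrier for adding ethyl azide?

Good question, and we can begin with the drawing alone. Here is the first reaction: `CC[N:4]=[N+:5]=[N-:6].COC(=O)CC[C:8]#[CH:2]>>CC[n:4]1[n:5][n:6][cH:2][c:8]1CCC(=O)OC`. The ethyl group sits on N4, and N4 will bond to C8, while N6 will bond to C2. Two bonds form, and a ring closes. C2 carries only its hydrogen. C8 carries a methylene, and that methylene is present in both alkynes. The second alkyne is `C#CCc1cccnc1`, so the azide stays the same and one group is exchanged. That methylene bears a (methoxycarbonyl)methyl group in `C#CCCC(=O)OC` and a 3-pyridyl group in the other alkyne. The change therefore sits not on a reacting atom but on a neighbour of one.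

Now think about what the structures alone suggested. The forecaster reasoned that the ester group would pull on C8 only very weakly across its two methylene units. The pyridine ring was thought to withdraw slightly more through its single methylene. The forecaster expected that pull to lower the alkyne's unoccupied orbital and to speed the addition marginally. The forecaster concluded that the two barriers would lie close together, with the pyridyl member slightly below the other.

Unless the sentence names something else, read every energy as electronic energy at ωB97M-V/def2-TZVP on geometries from B3LYP-D3(BJ)/def2-SVP in the gas phase and every barrier as measured from the separated molecules. The blind forecast that the two barriers would come out about the same does not hold: the barrier in electronic energy above the separated molecules at ωB97M-V/def2-TZVP//B3LYP-D3(BJ)/def2-SVP in the gas phase for the (methoxycarbonyl)methyl member, 19.2 kcal/mol, is higher than that for the 3-pyridyl member, 16.6 kcal/mol. On the size of the gap, the blind forecast of 0.4 kcal/mol for the gap between the two barriers in electronic energy above the separated molecules at ωB97M-V/def2-TZVP//B3LYP-D3(BJ)/def2-SVP in the gas phase came out 2.2 kcal/mol too small. In the calculation, the barrier in electronic energy above the separated molecules at ωB97M-V/def2-TZVP//B3LYP-D3(BJ)/def2-SVP in the gas phase of the 3-pyridyl member lies 2.6 kcal/mol below that of the (methoxycarbonyl)methyl member.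

Let us look inside each transition state. The bond orders are of Wiberg's kind, in the IAO basis and the charges are IAO charges, at B3LYP-D3(BJ)/def2-SVP. Take N4-C8 at the carbon bearing the side chain, and then N6-C2 at the terminal carbon. In the optimised structures, N4-C8 at the transition state of the (methoxycarbonyl)methyl member, 2.22 Å, is longer than N6-C2, 2.13 Å. Turning to the other alkyne, N6-C2 at the transition state of the 3-pyridyl member, 2.12 Å, is shorter than N4-C8, 2.22 Å. As for progress, at the transition state of the (methoxycarbonyl)methyl member, N6-C2 and N4-C8 are about equally far along. Likewise, N6-C2 and N4-C8 are about equally far along at the transition state of the 3-pyridyl member. Across the pair, the two members are about the same in the N4-C8 distance, the N6-C2 distance, the charge on N4, the charge on N6, the charge on C8 and the charge on C2, all at the transition state. On the position along the path, the transition state is early in both members.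

The step ends at the closed ring, and the reaction energy in electronic energy between the separate, relaxed molecules of the two sides at ωB97M-V/def2-TZVP//B3LYP-D3(BJ)/def2-SVP in the gas phase for the 3-pyridyl member, -77.9 kcal/mol, is lower than that for the (methoxycarbonyl)methyl member, -76.5 kcal/mol. Beside the gap from before stands a second pair of barriers: the barrier in electronic energy above the separated molecules at B3LYP-D3(BJ)/def2-SVP in the gas phase for the 3-pyridyl member, 10.2 kcal/mol, is lower than that for the (methoxycarbonyl)methyl member, 12.6 kcal/mol.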